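Which bonds have to be made and broken, between which named atoms, in `C[C:11]1=[C:8](C2CCC2)[CH2:9][CH:2]=[CH:4][CH2:1]1>>C[c:11]1[c:8](C2CCC2)[cH:9][cH:2][cH:4][cH:1]1.[H][H]`?

The step drawn here, read from left to right, is a loss of dihydrogen from a cyclohexa-1,4-diene to an arene.

One bond has to be made, H9-H1, and two have to be broken, H9-C9 and C1-H1. The reactant side is one molecule, `C[C:11]1=[C:8](C2CCC2)[CH2:9][CH:2]=[CH:4][CH2:1]1`, built on a six-membered carbon ring. Its double bonds are drawn at C8-C11 and C4-C2, and its two methylene carbons, C9 and C1, stand opposite each other across the ring. The product side holds two molecules: `C[c:11]1[cH:1][cH:4][cH:2][cH:9][c:8]1C1CCC1`, a benzene ring with a methyl group and a cyclobutyl group on neighbouring carbons, and dihydrogen, `[H][H]`. H9 comes from C9 and H1 from C1, and on the product side each of these two hydrogens is bonded to the other and to no carbon. C9 and C1 each carry two hydrogens in the reactant and one in the arene. C9-C8, C9-C2, C11-C1 and C1-C4, drawn single in the reactant, gain double-bond character, and the drawn double bonds C8-C11 and C4-C2 become bonds of the arene ring. The cyclobutyl group sits on C8, next to C9, and the methyl group sits on C11, next to C1. C2 and C4 bear hydrogen alone.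

The class is one in which one molecule becomes two; a single level serves throughout, B3LYP-D3(BJ)/def2-SVP in the gas phase, for geometries and harmonic frequencies too; for both reaction energies the reactant side's energy is taken off the product side's: a difference between the separate, relaxed molecules of the two sides; 298.15 K, every species an ideal gas at 1 atm. A correction of -13.4 kcal/mol leads from this step's reaction energy of -2.7 kcal/mol in electronic energy to -16.1 kcal/mol in free energy. -7.7 kcal/mol is the entropy term by itself: splitting one molecule into two trades vibration for translation and rotation; the remaining -5.7 kcal/mol of the correction comes from zero-point energy and thermal enthalpy. Across all classes, over 8,144 computed steps in which one molecule becomes two (none larger than 24 non-hydrogen atoms), the median correction is -15.1 kcal/mol, four in five from -17.1 kcal/mol to -13.3 kcal/mol; a step of an unknown class can go by this: take 15.1 kcal/mol off its electronic reaction energy, give or take 2.0 kcal/mol. That margin comes from the steps counted, most of which lose a small molecule, and does not hold for every class: many steps that split a molecule take off about 18 kcal/mol. Set apart as this class, 117 counted steps show a median correction of -13.8 kcal/mol, with -15.3 kcal/mol to -13.3 kcal/mol for four in five; this step's own correction lies inside that range. To estimate the reaction energy in free energy of a further step of this class, take 13.8 kcal/mol off its electronic reaction energy and allow 1.5 kcal/mol, that range's farthest reach from its median; such a margin covers the correction alone and says nothing of how accurate either reaction energy is. The coarser rule, worked on this step, gives -17.8 kcal/mol where the calculation has -16.1 kcal/mol: 1.7 kcal/mol apart, inside the coarser rule's margin of 2.0 kcal/mol. By the class's rule the estimate is -2.7 kcal/mol less 13.8 kcal/mol, or -16.5 kcal/mol: a gap of 0.4 kcal/mol to the computed -16.1 kcal/mol, inside that rule's margin of 1.5 kcal/mol; the nearer estimate is the class's.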